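`C[C:8](O)=[O:4].C[C:9](O)=[O:7]`

Student: How high is the barrier when two molecules of acetic acid join head to tail through their carbonyl groups, and what do the different levels give for it?

Tutor: Start with the bonds. C8-O7 forms and O4-C9 forms. Both partners are the same molecule, `CC(=O)O`, labelled once as `C[C:8](O)=[O:4]` and once as `C[C:9](O)=[O:7]`. Each brings a carbonyl carbon that carries a methyl group and a hydroxyl group. The carbonyl oxygen of one partner binds to the carbonyl carbon of the other, in both directions. As the drawn structures show, C8-O4 drops to a single bond and C9-O7 drops to a single bond. The product is `C[C:8]1(O)[O:4][C:9](C)(O)[O:7]1`, in which C8, O4, C9 and O7 alternate around a ring and each carbon keeps its methyl and hydroxyl groups. At the saddle point the reacting atoms form a ring of four atoms.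

The saddle point and the minima on both sides of it were optimised at B3LYP-D3(BJ)/def2-SVP. Every other level enters as a single point on those geometries. What is open, then? How high is the barrier at the geometry's own level, and what does each of the other levels give for the same climb?

A convention comes before any energy: what follows is electronic energy at B3LYP-D3(BJ)/def2-SVP in the gas phase wherever nothing else is named, with each barrier counted from the separated molecules.

Now the barriers, one level after another: on the geometries optimised at B3LYP-D3(BJ)/def2-SVP, the saddle point's and those of the minima on both sides, the barrier in electronic energy above the separated molecules in the gas phase comes to 43.8 kcal/mol at B3LYP-D3(BJ)/def2-SVP, 48.1 kcal/mol at B3LYP/def2-SVP, 45.0 kcal/mol at M06-2X/def2-TZVP and 44.0 kcal/mol at ωB97M-V/def2-TZVP.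

Two of these levels differ only in the dispersion term, and here at B3LYP-D3(BJ)/def2-SVP, in electronic energy, the D3(BJ) dispersion term lowers the barrier, counted from the separated molecules, by 4.3 kcal/mol.

Next come the shifts against the geometry's own level, in the same order of levels. For this step of the two acid molecules, in electronic energy in the gas phase, the change from B3LYP-D3(BJ)/def2-SVP to M06-2X/def2-TZVP//B3LYP-D3(BJ)/def2-SVP raises the barrier, counted from the separated molecules, by 1.2 kcal/mol. For the remaining level, in electronic energy in the gas phase, the change from B3LYP-D3(BJ)/def2-SVP to ωB97M-V/def2-TZVP//B3LYP-D3(BJ)/def2-SVP moves the barrier, counted from the separated molecules, by 0.3 kcal/mol, which counts as about the same.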